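The methoxy member: `CO[C:9]1=[CH:4][CH:8]=[CH:3][C@@H:7]1[SiH3:6]>>CO[C:9]1([SiH3:6])[CH:4]=[CH:8][CH:3]=[CH:7]1`. The trifluoromethyl member: `FC(F)(F)[C:9]1=[CH:4][CH:8]=[CH:3][C@H:7]1[SiH3:6]>>FC(F)(F)[C:9]1([SiH3:6])[CH:4]=[CH:8][CH:3]=[CH:7]1`. Each of the two reactions drawn here, read from left to right, is a [1,5]-sigmatropic shift of a silyl group around a cyclopentadiene ring.

The methoxy member and the trifluoromethyl member differ in a single group, the one on ring atom C9: a methoxy group in the methoxy member, a trifluoromethyl group in the trifluoromethyl member. Each reactant is a cyclopentadiene with five ring carbons, four of them joined in two double bonds and one of them saturated. The saturated ring atom is C7, which bears a hydrogen and the silyl group with its silicon Si6. The ring double bonds are C9-C4 and C8-C3, and C7 is bonded to both C9 and C3. In both reactions Si6-C9 forms and Si6-C7 breaks, so the silyl group passes from C7 to the neighbouring ring atom C9. Within the ring, C9-C4 and C8-C3 each drop to a single bond, while C4-C8 and C7-C3 each rise to a double bond. The varied group thus sits on C9, an atom that gains a bond, and next to C7, the atom that loses one. Each product is again a cyclopentadiene, now with C9 as its saturated ring atom, carrying both the silyl group and the varied group. The reactants are drawn with a defined configuration at C7, and the products have no stereocentre.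

One set of geometries, from the gas phase, serves both media; the numbers compared are electronic energies at B3LYP-D3(BJ)/def2-SVP; which barrier is the lower is said only for gaps over 1.0 kcal/mol; for either member a barrier is the height above the reactant at its lowest located minimum. In the gas phase, the methoxy member has a barrier of 20.9 kcal/mol and the trifluoromethyl member one of 15.5 kcal/mol; the gap is 5.4 kcal/mol, and the lower barrier is the trifluoromethyl member's. The barriers in a conductor-like polarizable continuum model of acetonitrile are 20.9 kcal/mol for the methoxy member and 15.7 kcal/mol for the trifluoromethyl member, a gap of 5.2 kcal/mol with the trifluoromethyl member as the lower. The methoxy member's barrier moves by 0.0 kcal/mol from the gas phase to the conductor-like model of acetonitrile, the trifluoromethyl member's by +0.2 kcal/mol; the gap, the trifluoromethyl member's barrier less the methoxy member's, goes from -5.4 kcal/mol to -5.2 kcal/mol: a move of 0.2 kcal/mol. Among 132 counted pairs that 107 reactions of the class form, 0.1 kcal/mol is the median size of a barrier's move and 0.2 kcal/mol that of a gap's; eight of ten gaps move by 0.5 kcal/mol or less; the order that is called in the gas phase, in 98 pairs, stands in the conductor-like model of acetonitrile in 95, is turned round in none and is too close to call in 3; this pair is one of those counted. Turning to a further pair of the class, the estimate of the gap in the conductor-like model of acetonitrile is the gap in the gas phase, to within 0.5 kcal/mol in eight cases of ten; a single barrier moves no further here than a gap: 0.1 kcal/mol in the median against 0.2 kcal/mol; the 0.5 kcal/mol comes from the spread of the gaps' moves and says nothing of the error of the continuum model. For this pair the gap's move is 0.2 kcal/mol: within the 0.5 kcal/mol that covers eight cases of ten; the pair's order holds: the trifluoromethyl member has the lower barrier in the gas phase and in the conductor-like model of acetonitrile.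

How often such an estimate holds was counted on some computed cases of the class; for further cases it may hold less often.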